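`CN1[CH2:9][C:3](C(F)F)=[C:8](C)[CH2:7]1>>Cn1[cH:9][c:3](C(F)F)[c:8](C)[cH:7]1.[H][H]`

`CN1[CH2:9][C:3](c2ccc([N+](=O)[O-])cc2)=[C:8](C)[CH2:7]1>>Cn1[cH:9][c:3](-c2ccc([N+](=O)[O-])cc2)[c:8](C)[cH:7]1.[H][H]`

As drawn, from left to right, either reaction is a loss of dihydrogen from a five-membered ring (a 1,4-elimination across the ring).

Common to the difluoromethyl member and the 4-nitrophenyl member is the ring of the reactant: a nitrogen bearing a methyl group is bonded to the two methylene carbons C9 and C7, and a double bond joins C3 and C8. C9 is bonded to C3, and C7 to C8. C8 bears a methyl group in both members. The hydrogens that leave are H9 on C9 and H7 on C7, one from each methylene carbon. H9-C9 breaks, C7-H7 breaks, and H9-H7 forms. In the ring, C9-C3 rises to a double bond, C8-C7 rises to a double bond, and C3-C8 drops to a single bond. The one change between the members is the group on C3. In the difluoromethyl member that group is a carbon bearing two fluorines and one hydrogen; in the 4-nitrophenyl member it is a benzene ring, bonded to C3 through the ring carbon para to its nitro group. None of the bonds that form or break ends on C3. C3 stands next to C9, which gives up H9, and two bonds from C7, which gives up H7, by way of C8. The products of each reaction are dihydrogen and a pyrrole, in which the ring nitrogen and C8 each bear their methyl group, C3 bears the varied group, and C9 and C7 each keep one hydrogen.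

Both kinds of energy are computed on one set of geometries, optimised at B3LYP-D3(BJ)/def2-SVP, with the harmonic frequencies from there; both members' barriers are counted from the reactant at its lowest located minimum; which barrier is the lower is said only for gaps over 1.0 kcal/mol; every barrier below is computed at B3LYP-D3(BJ)/def2-SVP in the gas phase; the free energies are for 298.15 K, each molecule taken as an ideal gas at 1 atm.

In electronic energy, the difluoromethyl member has a barrier of 46.7 kcal/mol and the 4-nitrophenyl member one of 45.3 kcal/mol: the two lie 1.4 kcal/mol apart, and the 4-nitrophenyl member has the lower barrier.

In free energy the barrier is 41.6 kcal/mol for the difluoromethyl member and 41.2 kcal/mol for the 4-nitrophenyl member; with 0.4 kcal/mol between the two, the barriers are too close to call.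

With the change of the kind of energy the difluoromethyl member's barrier moves by -5.1 kcal/mol and the 4-nitrophenyl member's by -4.1 kcal/mol; the 4-nitrophenyl member's barrier less the difluoromethyl member's makes a gap of -1.4 kcal/mol before the change and of -0.4 kcal/mol after, a move of 1.0 kcal/mol.

For the 245 pairs counted in this class, which 213 reactions make up, the sizes of the moves have these medians: 4.0 kcal/mol for a barrier, 0.3 kcal/mol for a gap; for eight of ten gaps the move is 0.6 kcal/mol or less; 72 of the pairs have a gap that is called in electronic energy: in free energy the order is kept in 52 of these, turned round in none and too close to call in 20; the count takes in this pair too.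

If a further pair of this class is in question, the gap in electronic energy carries over to free energy as it is, within 0.6 kcal/mol in eight cases of ten; a single barrier is another matter: its median move, 4.0 kcal/mol, is at least twice the gap's, 0.3 kcal/mol; what is counted is what the change of the kind of energy does to a pair's gap, not the error of the harmonic treatment.

This pair's gap moves by 1.0 kcal/mol, beyond the allowance of 0.6 kcal/mol; and the order that is called in electronic energy cannot be called in free energy.

How often such an estimate holds was counted on some computed cases of the class; for further cases it may hold less often.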